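The forecaster could see the structures and the bonds that change, and it could see no energy, length or bond order from the calculation. The step as drawn is `C/[N:6]=[N+:8](\C)[N-:4]c1c(F)c(F)c(F)c(F)c1F.Cl[C:7]#[CH:9]>>C[N:6]1[N:8](C)[N:4](c2c(F)c(F)c(F)c(F)c2F)[CH:9]=[C:7]1Cl`.

The step drawn here, read from left to right, is a 1,3-dipolar cycloaddition of an azimine to an alkyne.

Partner A is `C/[N:6]=[N+:8](\C)[N-:4]c1c(F)c(F)c(F)c(F)c1F`, which bears N4, N6 and N8, and partner B is `[CH:9]#[C:7]Cl`, which bears C7 and C9.

What do the drawn structures offer? In partner A the three nitrogens form a chain that runs N6, N8, N4. N8 bears the formal positive charge and N4 the formal negative one. N6 and N8 each carry a methyl group, and N4 carries the pentafluorophenyl group. In partner B, C7 carries the chlorine and C9 carries the hydrogen. N6-C7 and N4-C9 are the new bonds. With them the nitrogen chain and the two alkyne carbons close a five-membered ring, and C7-C9 is drawn triple on the left and double on the right, while N6-N8 goes from double to single.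

What should the two ends of the chain do? The forecaster reasoned that the pentafluorophenyl group would pull electron density out of N4 and damp its nucleophilicity. It expected N6 to keep a larger share of the frontier electron density. The chlorine on C7 was thought to polarize the triple bond and make C7 the carbon better able to accept density. N6-C7 should therefore run ahead and be the shorter distance at the transition state, and N4-C9 should lag behind it.

And the barrier, and the look of the transition state? The forecaster argued that the barrier would reflect the lost delocalization of the dipole and the bending of the alkyne against the gain of two new bonds. The pentafluorophenyl group should raise the barrier, and partner B should be only a moderate reaction partner. The forecaster pictured the alkyne as only partly bent, and it concluded that the transition state would sit in the middle of the path.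

How long are the forming bonds at the saddle point? Along the path the bonds change in one stage. The optimised structure has N6-C7 at 2.07 Å at the transition state, and the forecast of 2.15 Å for N6-C7 is 0.08 Å longer than the calculated value and counts as a hit. For the other forming bond the structure has N4-C9 at 2.27 Å, and the forecast of 2.35 Å for N4-C9 is 0.08 Å longer than the calculated value and counts as a hit. N4-C9 at the transition state, 2.27 Å, is longer than N6-C7, 2.07 Å. The ring of the finished molecule has N6-C7 at 1.42 Å at the product end of the path and N4-C9 at 1.42 Å.

How far have the bonds come? The charges are IAO charges and the bond orders are of Wiberg's kind, in the IAO basis, at B3LYP-D3(BJ)/def2-SVP. The two new contacts show N6-C7 with a bond order of 0.37 at the transition state and N4-C9 with a bond order of 0.29. Within the partners the calculation has N6-N8 with a bond order of 1.31, N8-N4 with a bond order of 1.27 and C7-C9 with a bond order of 2.43. N6-C7 has made 35% of its change in bond order, and N4-C9 has made 28% of its change in bond order. On average the two forming bonds stand at 31% of their change in bond order, with a synchronicity of 0.88 at the transition state. The blind forecast that the transition state would be central does not hold: this is an early transition state.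

What do the frontier orbitals look like? Partner A offers the HOMO of partner A at -6.1 eV at B3LYP-D3(BJ)/def2-SVP and the LUMO of partner A at -1.7 eV at B3LYP-D3(BJ)/def2-SVP. Partner B offers the HOMO of partner B at -7.5 eV at B3LYP-D3(BJ)/def2-SVP and the LUMO of partner B at 0.9 eV at B3LYP-D3(BJ)/def2-SVP. The gap from the HOMO of partner A to the LUMO of partner B at B3LYP-D3(BJ)/def2-SVP, 7.0 eV, is larger than the gap from the HOMO of partner B to the LUMO of partner A at B3LYP-D3(BJ)/def2-SVP, 5.8 eV.

How much charge has moved between the partners? Partner A has given up 0.07 e of charge at the transition state, and partner B has taken up 0.07 e of charge at the transition state.

What does the step cost, and what does it return? Unless something else is named, an energy here is an electronic energy at ωB97M-V/def2-TZVP on geometries from B3LYP-D3(BJ)/def2-SVP in the gas phase, and a barrier is counted from the complex of the two partners. From one end of the path to the other the calculation arrives at a -51.6 kcal/mol reaction energy in electronic energy between the minima at the two ends of the path at ωB97M-V/def2-TZVP//B3LYP-D3(BJ)/def2-SVP in the gas phase. Bending the partners takes 12.5 kcal/mol of electronic energy to distort partner A into its transition-state shape at B3LYP-D3(BJ)/def2-SVP in the gas phase. Next comes 13.5 kcal/mol of electronic energy to distort partner B into its transition-state shape at B3LYP-D3(BJ)/def2-SVP in the gas phase. Against these stands an electronic interaction energy of -16.7 kcal/mol between the two distorted partners at the transition state at B3LYP-D3(BJ)/def2-SVP in the gas phase.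

How high is the pass itself? The calculation has a barrier in electronic energy above the separated molecules at B3LYP-D3(BJ)/def2-SVP in the gas phase that comes to 9.4 kcal/mol. Last comes a barrier in electronic energy above the complex of the two partners at ωB97M-V/def2-TZVP//B3LYP-D3(BJ)/def2-SVP in the gas phase that comes to 21.2 kcal/mol. The blind forecast of 21.0 kcal/mol for the barrier in electronic energy above the complex of the two partners at ωB97M-V/def2-TZVP//B3LYP-D3(BJ)/def2-SVP in the gas phase lies 0.2 kcal/mol under the calculated value and counts as a hit.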